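Bonds to make and break, by label, for `COC(=O)[CH:6]=[N+:4]=[N-:1].CC[CH:3]=[S:5]>>CC[C@@H:3]1[N:1]=[N:4][C@H:6](C(=O)OC)[S:5]1`: C6-S5 and N1-C3 are the two that form, and no bond is drawn as breaking outright. The step drawn here, read from left to right, is a 1,3-dipolar cycloaddition of a diazo compound to a thiocarbonyl group. C6-N4 drops to a single bond, and S5-C3 drops to a single bond. The diazo molecule is methyl diazoacetate: C6 carries one hydrogen and the methyl ester group and is bonded to N4, which bears a formal positive charge, while the end atom N1 bears a formal negative charge. The thiocarbonyl molecule is propanethial: C3 carries one hydrogen and an ethyl group, and S5 is the sulfur doubly bonded to it. In the product, S5 links C6 to C3 and N1 links C3 to N4, giving a five-membered ring of C3, N1, N4, C6 and S5 with no formal charges on N1 or N4. C3 and C6 are both stereocentres in the product, each drawn with a defined configuration. Each barrier stands above the separated molecules; every barrier here is an electronic energy at B3LYP-D3(BJ)/def2-SVP; the geometries are those optimised in the gas phase, and a solvent model enters by single-point energies on them. For this step a barrier of 3.1 kcal/mol in the gas phase stands beside one of 4.7 kcal/mol in a conductor-like polarizable continuum model of acetonitrile; the shift with the change of medium is +1.6 kcal/mol. Taking the 46 counted steps of the class together, a median shift of +1.8 kcal/mol is found, and a span of +0.8 kcal/mol to +2.6 kcal/mol for eight of ten; this step belongs to those counted and lies within that span. Where a further step of this class comes in, the estimate of the barrier in the conductor-like model of acetonitrile is the value in the gas phase plus 1.8 kcal/mol, plus or minus 1.0 kcal/mol (so far does the span reach from its median); such a margin leaves the continuum model's own error aside; the margin of this class is larger than half of its median shift (1.0 kcal/mol against 1.8 kcal/mol): in eight of ten counted steps the barrier shifts the same way, by +0.8 kcal/mol at one end and +2.6 kcal/mol at the other. Taking this step as the case, 3.1 kcal/mol plus 1.8 kcal/mol is 4.9 kcal/mol; the barrier computed in the conductor-like model of acetonitrile is 4.7 kcal/mol, and that leaves 0.2 kcal/mol, inside the margin; without the 1.8 kcal/mol of the rule the gap is 1.6 kcal/mol.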